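`O=[C:4]=[CH:6]F.Fc1cc(F)cc([CH:1]=[O:3])c1`

One group separates these two reactions: the halogen on C6 of the ketene, fluorine in the fluoro member, `O=C=CF`, and bromine in the bromo member, `O=C=CBr`. Everything else is held fixed. Each ketene meets the aldehyde `O=Cc1cc(F)cc(F)c1`, and each product carries a four-membered ring, as drawn in `O=C1O[C@@H](c2cc(F)cc(F)c2)[C@@H]1F` and `O=C1O[C@@H](c2cc(F)cc(F)c2)[C@@H]1Br`. With the reacting atoms labelled, the fluoro case runs `O=[C:4]=[CH:6]F.Fc1cc(F)cc([CH:1]=[O:3])c1>>O=[C:4]1[C@@H:6](F)[C@H:1](c2cc(F)cc(F)c2)[O:3]1`. Two bonds must form, C6-C1 and C4-O3. The halogen stands directly on C6, an atom that gains a bond, and C4, the neighbour of C6, gains the other one. Meanwhile C6-C4 and C1-O3 each drop to a single bond.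

What has to be known before anything can be claimed about this halogen? Three things at least: how high the barrier stands in each member, what each transition state looks like bond by bond, and where each step ends.

Energies need a frame: unless something else is named, an energy here is an electronic energy at ωB97M-V/def2-TZVP on geometries from B3LYP-D3(BJ)/def2-SVP in the gas phase, and a barrier is counted from the separated molecules. Going by the calculation, from the fluoro member to the bromo member the barrier in electronic energy above the separated molecules at ωB97M-V/def2-TZVP//B3LYP-D3(BJ)/def2-SVP in the gas phase goes up by 7.1 kcal/mol, from 11.3 kcal/mol to 18.4 kcal/mol.

Where in the transition state does such a gap show up? Bond orders will be needed to judge that, and a sceptic asks what they mean: the bond orders are of Wiberg's kind, in the IAO basis, at B3LYP-D3(BJ)/def2-SVP. Take C6-C1, the bond at the carbon that carries the halogen: does its length differ within the pair? In the calculation, C6-C1 at the transition state of the fluoro member, 2.57 Å, and that bond at the transition state of the bromo member, 2.55 Å, are about the same. Next comes C4-O3, at the neighbouring carbon: what of its length? For this bond, the optimised geometries give that C4-O3 at the transition state of the fluoro member, 1.76 Å, is longer than that bond at the transition state of the bromo member, 1.63 Å.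

A length leaves open how far bond-making has gone. How much of their change in bond order have the two forming bonds made? The mean share of their change in bond order that the two forming bonds have made at the transition state of the bromo member, 39%, is larger than that at the transition state of the fluoro member, 29%. Within the bromo member, which of the two has come further? At the transition state of the bromo member, C4-O3 is further along than C6-C1. How evenly do the two bonds change? The calculation has a synchronicity of 0.63 at the transition state of the fluoro member, beside a synchronicity of 0.58 at the transition state of the bromo member. And where on the path do these saddle points stand? The transition state is early in both members.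

The far end of the step deserves the same scrutiny: what energy separates its two sides? The reaction energy in electronic energy between the separate, relaxed molecules of the two sides at ωB97M-V/def2-TZVP//B3LYP-D3(BJ)/def2-SVP in the gas phase for the fluoro member, -42.1 kcal/mol, is lower than that for the bromo member, -33.8 kcal/mol. One check remains on the barriers themselves: what do the energies of the geometry method say? The barrier in electronic energy above the separated molecules at B3LYP-D3(BJ)/def2-SVP in the gas phase for the fluoro member, 5.9 kcal/mol, is lower than that for the bromo member, 11.6 kcal/mol.

Does the C4-O3 distance at the transition state go along with the barrier here?

In this pair the lower barrier in electronic energy above the separated molecules at ωB97M-V/def2-TZVP//B3LYP-D3(BJ)/def2-SVP in the gas phase goes with the longer C4-O3 distance at the transition state.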